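Read off `C[C:7](O)=[O:5].N[CH:1](N)O>>C[C:7](O)([OH:5])[C:1](N)(N)O`, the bonds to be made are C1-C7 and H1-O5, and the bond to be broken is C1-H1. What is called its class here: steps of two public data sets, computed anew, whose bonds form, break and change in order between the same elements and in the same pattern as this one's.

One partner is acetic acid, `C[C:7](=[O:5])O`. Its carboxyl carbon, C7, carries a methyl group and a hydroxyl group, and it is joined to O5 by a double bond. O5 bears no hydrogen as drawn. The other partner is diaminomethanol, `N[CH:1](N)O`, a molecule with a single carbon, C1. That carbon carries two amino groups, a hydroxyl group and the hydrogen H1, its one hydrogen. As drawn, C7 has three neighbours and C1 has four. Neither molecule has a formal charge, and neither contains a ring.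

In this step the hydrogen H1 leaves C1 and ends up on O5, and C1 takes up a bond to C7. The two bonds being made are a carbon-carbon bond and an oxygen-hydrogen bond, and the one being broken is a carbon-hydrogen bond. C1-H1 breaks, H1-O5 forms and C1-C7 forms in the same step, while C7-O5 drops to a single bond. The amino groups, the methyl group and the two hydroxyl groups already present keep all their bonds. At the transition state the reacting atoms C1, H1, O5 and C7 form a ring of four atoms.

Two molecules go in and one comes out, with no atom lost. The product, `C[C:7](O)([OH:5])[C:1](N)(N)O`, is new by the C1-C7 bond and the H1-O5 bond: C7 now bears the methyl group, two hydroxyl groups and C1, and C1 bears two amino groups, a hydroxyl group and C7.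

Both barriers are electronic energies in the gas phase, counted from the separated molecules, on geometries from B3LYP-D3(BJ)/def2-SVP. -5.5 kcal/mol: by so much this step's barrier moves from B3LYP/def2-SVP, 79.4 kcal/mol, to B3LYP-D3(BJ)/def2-SVP, 73.9 kcal/mol. In its class, 89 steps computed alike, the same change comes to -4.8 kcal/mol in the median and to between -6.6 kcal/mol and -3.8 kcal/mol in eight of ten: this step lies inside that span. In eight of ten or more of these steps the class's median, added to the barrier at B3LYP/def2-SVP, gave the barrier at B3LYP-D3(BJ)/def2-SVP to within 1.8 kcal/mol: on a next step of the class computed alike allow for that much. For this step too the sum came within the allowance: 74.6 kcal/mol, 0.7 kcal/mol from its barrier at B3LYP-D3(BJ)/def2-SVP; with nothing added the two barriers lie 5.5 kcal/mol apart; this step is itself among the 89 steps counted.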